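`C/[N:1]=[N+:6](\C)[N-:9]C(=O)C(F)(F)F.COC[C:8]#[CH:4]>>COC[C:8]1=[CH:4][N:1](C)[N:6](C)[N:9]1C(=O)C(F)(F)F`

`C/[N:1]=[N+:6](\C)[N-:9]C(=O)C(F)(F)F.c1cc([C:8]#[CH:4])co1>>C[N:1]1[N:6](C)[N:9](C(=O)C(F)(F)F)[C:8](c2ccoc2)=[CH:4]1`

The pair shown is made of two reactions of a single class: from left to right as drawn, a 1,3-dipolar cycloaddition of an azimine to an alkyne each time.

The methoxymethyl member and the 3-furyl member differ at one spot: the group on C8, which gives each member its name. On the left-hand side of each reaction stand two molecules. One is the azimine, a chain of three nitrogens, N1, N6 and N9. N1 and N6 each carry a methyl group, N9 carries the trifluoroacetyl group, N6 has a formal plus charge and N9 a formal minus charge. The other molecule is a terminal alkyne, with C4 as the end carbon bearing hydrogen and C8 as the inner carbon. On the right-hand side stands one molecule, a five-membered ring of N1, N6, N9, C8 and C4, and it carries no formal charges. The right-hand side has two bonds that the left-hand side lacks: N1-C4 and N9-C8. The N1-N6 double bond drops to a single bond, and the C4-C8 triple bond is a double bond in the ring. No atom is lost between the two sides.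

The changed group sits directly on C8, an atom whose bonds change. In the methoxymethyl member, C8 carries a methylene carbon, and that carbon carries the methoxy oxygen. In the 3-furyl member, C8 carries a carbon of a furan ring, one ring carbon away from the ring oxygen. On the right-hand side, C8 is a ring atom bonded to N9, so the group stands next to the nitrogen with the trifluoroacetyl group.

Lower means more negative or less positive, and a lower member is named only where the two differ by more than 1.0 kcal/mol; neither the kind of energy nor the level changes: each number is an electronic reaction energy at B3LYP-D3(BJ)/def2-SVP; the same structures, those optimised in the gas phase, are used in both media; for both members the reaction energy is taken between the separate, relaxed molecules of the two sides, right-hand side less left-hand side.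

Taken in the gas phase, the reaction energy is -66.7 kcal/mol in the methoxymethyl member's case and -64.4 kcal/mol in the 3-furyl member's, so that the methoxymethyl member lies 2.3 kcal/mol lower.

The methoxymethyl member has a reaction energy of -61.1 kcal/mol in a conductor-like polarizable continuum model of toluene, the 3-furyl member one of -59.2 kcal/mol: a difference of 1.9 kcal/mol, and the methoxymethyl member lies lower.

On paper, the 3-furyl member's reaction forwards and the methoxymethyl member's backwards add up to an exchange, whose energy is the 3-furyl member's reaction energy less the methoxymethyl member's.

From the gas phase to the conductor-like model of toluene, +5.6 kcal/mol is the shift of the methoxymethyl member's reaction energy and +5.2 kcal/mol that of the 3-furyl member's; the difference reads +2.3 kcal/mol in the gas phase and +1.9 kcal/mol in the conductor-like model of toluene and so changes by 0.4 kcal/mol.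

The count for this class covers 570 pairs built from 377 reactions: the median shift of a reaction energy is 3.7 kcal/mol in size, the median change of a difference 0.8 kcal/mol; eight in ten differences change by 1.7 kcal/mol or less; ranking is possible in the gas phase for 447 pairs: in the conductor-like model of toluene the ranking comes out the same in 423, opposite in none, too close to call in 24; this pair was itself counted.

In the case of one more pair from this class, the difference in the gas phase is kept as the estimate in the conductor-like model of toluene, with 1.7 kcal/mol either way covering eight cases out of ten; in 423 of the 447 ranked pairs the lower member stays the same; the 0.8 kcal/mol of a difference compares with 3.7 kcal/mol for a reaction energy on its own: at least double; the counts compare one setting with the other and give no verdict on the continuum model.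

This pair: a change of 0.4 kcal/mol in the difference, within the 1.7 kcal/mol that covers eight pairs in ten; the methoxymethyl member stays the lower member, in the gas phase and in the conductor-like model of toluene.

How often such an estimate holds was counted on some computed cases of the class; for further cases it may hold less often.

With the geometries unchanged, a better level, ωB97M-V/def2-TZVP, gives gas-phase reaction energies of -63.3 kcal/mol for the methoxymethyl member and -60.9 kcal/mol for the 3-furyl member.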